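`CC/[CH:7]=[N+:4](/C)[O-:8].C[C:6](C(F)F)=[CH2:3]`

Let us begin with the ring of five atoms in which the bonds change: C7, N4 and O8 come from one partner, C3 and C6 from the other. Here is the step as we write it on the board: `CC/[CH:7]=[N+:4](/C)[O-:8].C[C:6](C(F)F)=[CH2:3]>>CC[C@@H:7]1[N:4](C)[O:8][C@@:6](C)(C(F)F)[CH2:3]1`. The step drawn here, read from left to right, is a 1,3-dipolar cycloaddition of a nitrone to an alkene.

We read the drawing slowly, atom by atom. C7 carries an ethyl group and a hydrogen, and it is double-bonded to N4. N4 carries a methyl group and a formal plus charge. O8 is bonded to N4 and carries a formal minus charge. On the other partner, C3 is a methylene end, double-bonded to C6, and C6 carries a methyl group and a difluoromethyl group.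

Now we look to the right of the arrow. The ring there runs from N4 to O8, on to C6, on to C3, on to C7 and back to N4. C7 keeps its ethyl group, C6 keeps both of its groups, and N4 and O8 carry no formal charge. Two bonds form, C7-C3 and O8-C6, and these close the ring. C7-N4 drops to a single bond. C3-C6 drops to a single bond as well.

That is all the drawing tells us, and we need some conventions for the numbers. For the path, what follows is electronic energy at B3LYP-D3(BJ)/def2-SVP in the gas phase, with each barrier counted from the complex of the two partners, wherever nothing else is named. Likewise, by bond order is meant the Wiberg bond order in the IAO basis, by charge the IAO charge.

We now walk along the path from the reactant end, keeping our eyes on the pair C7 and C3 and the pair O8 and C6. 3% into the stretch of the path in which the bonds change, the electronic energy at B3LYP-D3(BJ)/def2-SVP in the gas phase stands at 6.2 kcal/mol above the complex of the two partners; C7-C3 is 2.71 Å long (bond order 0.06), O8-C6 is 2.57 Å long (0.06).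

Where does the transition state lie? The transition state is reached at 48% of the stretch of the path in which the bonds change. Judged by how far the bond changes have come at the transition state, 38% on average (under 40% early, over 60% late), the transition state is early; the per cent of the stretch says where it lies on the way, which is another measure. Along the path the bonds change in one stage.

How high is the barrier of this step? The calculation gives a barrier that comes to 15.6 kcal/mol above the complex of the two partners, in electronic energy at B3LYP-D3(BJ)/def2-SVP in the gas phase. Beside it stands a barrier that comes to 19.3 kcal/mol above the complex of the two partners, in electronic energy at ωB97M-V/def2-TZVP//B3LYP-D3(BJ)/def2-SVP in the gas phase.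

Now we go back to the atoms C7, C3, O8 and C6 at one more point on the path. 74% into the stretch of the path in which the bonds change, the electronic energy at B3LYP-D3(BJ)/def2-SVP in the gas phase stands at 4.7 kcal/mol above the complex of the two partners; C7-C3 is 1.76 Å long (bond order 0.82), O8-C6 is 1.91 Å long (0.60).

The point at 74% of that stretch is not the path's end: its energy stands 26.1 kcal/mol above the minimum at the product end of the path. For the step as a whole we have a reaction energy that comes to -21.4 kcal/mol between the minima at the two ends of the path, in electronic energy at B3LYP-D3(BJ)/def2-SVP in the gas phase.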